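`[BH3-:4][NH3+:1].COC[C:7](c1ccccc1Cl)=[O:3]`

Both ketones carry a methoxymethyl group on the carbonyl carbon C7, and both meet the same partner, `[BH3-:4][NH3+:1]`. The second group on C7 is the one that varies: 2-chlorophenyl in `COC[C:7](=[O:3])c1ccccc1Cl` and 4-fluorophenyl in `COC[C:7](=[O:3])c1ccc(F)cc1`. The varied group sits directly on C7, an atom that gains a bond. The chlorine stands on the ring carbon next to the one bonded to C7, and the fluorine stands opposite that carbon. In the one step drawn, H4-C7 and H1-O3 form, while B4-H4 and H1-N1 break.

The forecaster reasoned that the fluorine would be nearly neutral and would leave the ketone its full conjugation. It expected the chlorine to pull electron density from C7 at close range and to twist the ring out of the carbonyl plane. That twist would remove conjugative stabilization from the starting ketone, which would raise the reactant relative to the transition state. The forecaster judged that any penalty from the chlorine near the incoming borane would be smaller than these gains. It concluded that the 2-chlorophenyl member would have the lower barrier, and it put a figure on the margin.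

The level is ωB97M-V/def2-TZVP//B3LYP-D3(BJ)/def2-SVP in the gas phase and the energies are given in electronic energy, unless something else is named; a barrier is counted from the separated molecules. The blind forecast that the 2-chlorophenyl member would have the lower barrier holds: the barrier in electronic energy above the separated molecules at ωB97M-V/def2-TZVP//B3LYP-D3(BJ)/def2-SVP in the gas phase for the 4-fluorophenyl member, 6.9 kcal/mol, is higher than that for the 2-chlorophenyl member, 3.3 kcal/mol. Now the margin: the blind forecast of 1.5 kcal/mol for the gap by which the 2-chlorophenyl member would lie below the other, both barriers taken in electronic energy above the separated molecules at ωB97M-V/def2-TZVP//B3LYP-D3(BJ)/def2-SVP in the gas phase, came out 2.1 kcal/mol too small. From one member to the other, the barrier in electronic energy above the separated molecules at ωB97M-V/def2-TZVP//B3LYP-D3(BJ)/def2-SVP in the gas phase of the 2-chlorophenyl member lies 3.6 kcal/mol below that of the 4-fluorophenyl member.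

The transition states come next. The bond orders are of Wiberg's kind, in the IAO basis, at B3LYP-D3(BJ)/def2-SVP. The transition state is early in both members. The varied group stands on C7, and the bonds to ask about are those of H4, the atom arriving there. For this hydrogen, at the transition state of the 4-fluorophenyl member, B4-H4 and H4-C7 are about equally far along. Setting B4-H4 beside the bonds of H1 in the 4-fluorophenyl member, at the transition state of the 4-fluorophenyl member, H1-O3 is less advanced than B4-H4, and at the transition state of the 4-fluorophenyl member, B4-H4 is further along than H1-N1. In the 2-chlorophenyl member, at the transition state of the 2-chlorophenyl member, B4-H4 is further along than H1-O3, and at the transition state of the 2-chlorophenyl member, H1-N1 is less advanced than B4-H4. For H1 itself, H1-O3 and H1-N1 are about equally far along at the transition state of the 4-fluorophenyl member, and H1-N1 and H1-O3 are about equally far along at the transition state of the 2-chlorophenyl member. Across the pair, the two members are about the same in the mean share of their change in bond order that the four forming and breaking bonds have made, the share of its change in bond order that H1-O3 has made, the share of its change in bond order that H4-C7 has made, the share of its change in bond order that H1-N1 has made, the share of its change in bond order that B4-H4 has made and the synchronicity, all at the transition state.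

The step ends in `BN` and the alcohol of each ketone. The reaction energy in electronic energy between the separate, relaxed molecules of the two sides at ωB97M-V/def2-TZVP//B3LYP-D3(BJ)/def2-SVP in the gas phase for the 2-chlorophenyl member, -26.8 kcal/mol, is lower than that for the 4-fluorophenyl member, -20.8 kcal/mol. For the level that supplied the geometries, the barrier in electronic energy above the separated molecules at B3LYP-D3(BJ)/def2-SVP in the gas phase for the 2-chlorophenyl member, -3.7 kcal/mol, is lower than that for the 4-fluorophenyl member, 1.5 kcal/mol.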